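The starting material is an allyl vinyl ether: a crotyl group sits on oxygen, and the vinyl carbon away from oxygen carries a pyrrolidine nitrogen. The product is an aldehyde with the pyrrolidine on the carbon next to the formyl group and a vinyl branch one carbon on. The whole change reads `C/[CH:6]=[CH:4]/[CH2:1][O:2]/[CH:8]=[CH:3]\N1CCCC1>>C[C@@H:6]([CH:4]=[CH2:1])[C@@H:3](N1CCCC1)[CH:8]=[O:2]`. One bond forms, C3-C6, and one bond breaks, O2-C1.

Bond by bond, the Wiberg order (IAO basis, at B3LYP-D3(BJ)/def2-SVP) at the reactant end of the path, then at the transition state, then at the product end: C3-C6 0.00, 0.16, 0.92; O2-C1 0.92, 0.30, 0.00; C8-O2 1.03, 1.44, 1.93; C1-C4 1.03, 1.45, 1.96; C3-C8 1.77, 1.37, 0.98; C4-C6 1.91, 1.52, 1.02.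

O2-C1 is the link from the ether oxygen to the allylic methylene, and C3-C6 joins the amine-bearing vinyl carbon to the methyl-bearing alkene carbon. In the calculation, among the bonds that form or break the one furthest along at the transition state is O2-C1, which breaks, at 67% of its change in bond order; the one least far along is C3-C6, which forms, at 17%. The reacting atoms form a ring of six atoms at the transition state, in a boat shape. The transition state has a single imaginary frequency of 247i cm-1; of the stretching of the two forming and breaking bonds in that mode O2-C1 makes up the largest share, 79%.

Atom by atom, the IAO charge, at B3LYP-D3(BJ)/def2-SVP, in e at the reactant end of the path, the transition state, the product end: C3 -0.11, -0.07, -0.04; C8 0.00, 0.09, 0.26; O2 -0.36, -0.46, -0.37; C1 -0.04, -0.19, -0.30; C4 -0.16, -0.16, -0.12; C6 -0.11, -0.10, -0.11.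

C1 is the methylene carbon attached to the ether oxygen in the starting ether, and it ends as the terminal carbon of the new vinyl group. By the computed charges, on the way to the transition state C1 has become more negative by 0.15 e: the largest such shift among the labelled atoms. By the transition state about half of the shift in charge on the labelled atoms has taken place. Two of the changing bonds end at C1, the one to oxygen O2 and the one to the alkene carbon C4. Added up over the changing bonds that end at one atom, the Wiberg orders at the reactant end of the path, at the transition state and at the product end come to: C1 (O2-C1 and C1-C4): 1.95, 1.75, 1.96, lowest at the transition state.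

For the rearrangement of this ether to the aldehyde the calculation gives a 32.9 kcal/mol barrier in electronic energy above the reactant at its lowest located minimum at ωB97M-V/def2-TZVP//B3LYP-D3(BJ)/def2-SVP in the gas phase.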